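`CC(=O)[N-:8]/[N+:2](C)=[N:1]/C(F)(F)F.C[C:9]#[CH:6]>>CC(=O)[N:8]1[N:2](C)[N:1](C(F)(F)F)[CH:6]=[C:9]1C`

`CC(=O)[N-:8]/[N+:2](C)=[N:1]/C(F)(F)F.CS[C:9]#[CH:6]>>CS[C:9]1=[CH:6][N:1](C(F)(F)F)[N:2](C)[N:8]1C(C)=O`

The pair shown is made of two reactions of a single class: from left to right as drawn, a 1,3-dipolar cycloaddition of an azimine to an alkyne each time.

One thing separates the two drawings: the group on C9 is a methyl group in the methyl member and a methylthio group in the methylthio member. On the left-hand side of each reaction stand two molecules. The azimine is a chain of three nitrogens, N8, N2 and N1: N8 carries an acetyl group and a formal negative charge, N2 carries a methyl group and a formal positive charge, and N1 carries a trifluoromethyl group and is double-bonded to N2. Its partner is a terminal alkyne, with a hydrogen on C6 and the triple bond C6-C9. On the right-hand side stands one neutral molecule, a five-membered ring of N8, N2, N1, C6 and C9. That ring has two bonds that the left-hand side has not: N1-C6 and N8-C9. No bond is gone outright. N1-N2 drops to a single bond, and C6-C9 is a triple bond on the left-hand side and a double bond on the right-hand side. The formal charges on N8 and N2 are gone. The changed group sits directly on C9, an atom whose bonds change, on both sides: on the left-hand side on the alkyne carbon that bears no hydrogen, on the right-hand side on the ring carbon bonded to N8. The methyl group joins C9 through its carbon, the methylthio group through its sulfur.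

Reactants and products keep the structures optimised at B3LYP-D3(BJ)/def2-SVP, where their harmonic frequencies are computed as well; either member's reaction energy is a difference between the separate, relaxed molecules of the two sides: right-hand side less left-hand side; lower means more negative or less positive, and a lower member is named only where the two differ by more than 1.0 kcal/mol; neither the level nor the medium changes: each number is a reaction energy at B3LYP-D3(BJ)/def2-SVP in the gas phase; free energy is meant at 298.15 K, with each molecule as an ideal gas at 1 atm; a product that is one molecule has less free motion than the two reactants had, and only the free energy counts that loss of entropy. In electronic energy the methyl member shows a reaction energy of -67.6 kcal/mol, the methylthio member one of -67.2 kcal/mol; the two differ by 0.4 kcal/mol: too close to call. The methyl member has a reaction energy of -50.0 kcal/mol in free energy, the methylthio member one of -48.4 kcal/mol: the methyl member is lower in reaction energy by 1.6 kcal/mol. The difference, the methylthio member's reaction energy less the methyl member's, is itself a reaction energy: that of a formal exchange, the methylthio member's reaction run forwards and the methyl member's run backwards. From electronic energy to free energy, +17.6 kcal/mol is the shift of the methyl member's reaction energy and +18.8 kcal/mol that of the methylthio member's; with its sign, the difference is +0.4 kcal/mol before and +1.6 kcal/mol after the change, 1.2 kcal/mol apart. The count for this class covers 570 pairs built from 377 reactions: the median sizes are 17.1 kcal/mol for the shift of a reaction energy and 0.7 kcal/mol for the change of a difference; in eight pairs out of ten the change stays at 1.3 kcal/mol or less; a lower member is named in electronic energy in 447 pairs; in free energy that member stays lower in 418, gives way in 1, and the call is too close in 28; this pair was itself counted. If a further pair from the class is to be judged, take the difference as it stands in electronic energy and use that value in free energy: eight pairs out of ten stay within 1.3 kcal/mol; the ranking is kept in 418 of 447 ranked pairs; for a single reaction energy the median shift is 17.1 kcal/mol, two times the difference's 0.7 kcal/mol or more; agreement between the two settings is counted; the accuracy of the harmonic treatment is a separate matter. The rule, applied to this pair, misses by 1.2 kcal/mol, within the 1.3 kcal/mol allowed; in electronic energy no lower member can be named, while in free energy the methyl member lies lower.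

How often such an estimate holds was counted on some computed cases of the class; for further cases it may hold less often.

On the same geometries the more reliable ωB97M-V/def2-TZVP gives electronic reaction energies of -66.3 kcal/mol for the methyl member and -65.1 kcal/mol for the methylthio member.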